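`C[C:2](c1ccccc1)=[N+:7]=[N-:9].[CH:5]#[CH:3]>>C[C@:2]1(c2ccccc2)[N:7]=[N:9][CH:3]=[CH:5]1`

`CC[C:2](C)=[N+:7]=[N-:9].[CH:5]#[CH:3]>>CC[C@@:2]1(C)[N:7]=[N:9][CH:3]=[CH:5]1`

The two reactions shown share their class: either one, taken from left to right as drawn, is a 1,3-dipolar cycloaddition of a diazo compound to an alkyne.

The phenyl member has a phenyl group on C2 where the ethyl member has an ethyl group, and that is the single change between the two structures. On the left-hand side of each reaction stand two separate molecules: a diazo compound, with the chain C2, N7, N9, and the alkyne, with its triple bond between C5 and C3. N7 carries a formal plus charge and N9 a formal minus charge. On the right-hand side stands one neutral molecule, a ring of five atoms in the order C2, N7, N9, C3, C5, with C5 bonded to C2. Two bonds are new on that side: C2-C5 and N9-C3, each joining the two molecules of the left-hand side. No bond among these five atoms is gone. C2-N7 is drawn double on the left and single on the right, and C5-C3 is drawn triple on the left and double on the right. The formal charges on N7 and N9 are gone. In both members the changed group sits directly on C2, an atom whose bonds change: on the diazo carbon on the left-hand side, and on the ring carbon bonded to N7 and C5 on the right-hand side.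

Both reaction energies are defined alike: the difference between the separate, relaxed molecules of the two sides, with the left-hand side subtracted; neither the kind of energy nor the medium changes: each number is an electronic reaction energy in the gas phase; a difference of 1.0 kcal/mol or less is too close to call; above that, the lower reaction energy is the more negative or less positive one; the four numbers rest on the structures optimised at B3LYP-D3(BJ)/def2-SVP.

Taken at B3LYP/def2-SVP, the reaction energy is -43.8 kcal/mol in the phenyl member's case and -51.3 kcal/mol in the ethyl member's: a difference of 7.5 kcal/mol, and the ethyl member lies lower.

The reaction energies at B3LYP-D3(BJ)/def2-SVP are -49.6 kcal/mol (the phenyl member) and -56.9 kcal/mol (the ethyl member): the ethyl member is lower in reaction energy by 7.3 kcal/mol.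

Subtracting the phenyl member's reaction energy from the ethyl member's gives the energy of a formal exchange: the ethyl member's reaction forwards, the phenyl member's backwards.

The shifts from B3LYP/def2-SVP to B3LYP-D3(BJ)/def2-SVP are -5.8 kcal/mol (the phenyl member) and -5.6 kcal/mol (the ethyl member); with its sign, the difference is -7.5 kcal/mol before and -7.3 kcal/mol after the change, 0.2 kcal/mol apart.

For 329 pairs from 315 reactions of the class, the median sizes are 6.8 kcal/mol for the shift of a reaction energy and 0.7 kcal/mol for the change of a difference; in eight pairs out of ten the change stays at 1.7 kcal/mol or less; for the 241 pairs that can be ranked at B3LYP/def2-SVP, the ranking at B3LYP-D3(BJ)/def2-SVP is the same in 218, reversed in 5 and too close to call in 18; that count includes this pair.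

Given a further pair from this class, no correction is applied: the difference at B3LYP/def2-SVP is taken over at B3LYP-D3(BJ)/def2-SVP, and eight times out of ten that misses by 1.7 kcal/mol or less; the lower member stays the lower in 218 of 241 pairs that can be ranked; for a single reaction energy the median shift is 6.8 kcal/mol, two times the difference's 0.7 kcal/mol or more; whether either level is right in itself, these counts do not say.

For this pair the rule is off by 0.2 kcal/mol, a miss within the 1.7 kcal/mol that covers eight pairs in ten; the ethyl member stays the lower member, at B3LYP/def2-SVP and at B3LYP-D3(BJ)/def2-SVP.

How often such an estimate holds was counted on some computed cases of the class; for further cases it may hold less often.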